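`[RhH2+:1]<-1<-2(<-[P:3](c3ccccc3[P:2]2(C)C)(C)C)(<-[CH:6]([C@H]2[C@H](S)N=C(c3ccc(Cl)cc3)O2)=[CH2:5]1)<-[OH]C`

The organic partner is a five-membered ring built from an oxygen, a nitrogen and three carbons; the ring carbon beside nitrogen bears a sulfanyl group, the carbon between nitrogen and oxygen bears a chlorophenyl group, and the ring carbon beside oxygen bears the vinyl group whose C6 and C5 sit side-on on Rh1. The step runs `[RhH2+:1]<-1<-2(<-[P:3](c3ccccc3[P:2]2(C)C)(C)C)(<-[CH:6]([C@H]2[C@H](S)N=C(c3ccc(Cl)cc3)O2)=[CH2:5]1)<-[OH]C>>[RhH+:1]<-1([C@@H:6]([CH3:5])[C@@H]2OC(=N[C@H]2S)c2ccc(cc2)Cl)(<-[OH]C)<-[P:2](c2c(cccc2)[P:3]1(C)C)(C)C`. An arrow in the drawing shows a ligand atom that lends electrons to the metal, and neighbouring carbons with arrows are held side-on as one unit. The step is a hydride shift from a cationic rhodium dihydride to the end carbon of a bound alkene. In the starting complex Rh1 bears bis(dimethylphosphino)benzene and methanol. P2 and P3 form a five-membered ring with Rh1 and the benzene carbons, and each phosphorus carries two methyl groups. A second hydrogen on Rh1 bears no label and stays on the metal throughout. C5-H1 forms while Rh1-H1 and Rh1-C5 turn into an agostic contact. The neural network potential OrbMol v2 gave both geometries and energies.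

The drawing leaves several matters open. How does the alkene lie before the shift begins? At the start the alkene is already lined up with the bond from Rh1 to H1. Does the metal let go of the moved hydrogen at the end? The drawing leaves it out, but at the end H1 and C5 are still held by Rh1, an agostic contact. What charge does the system carry? The complex carries one positive charge, and the counterion was left out. How many ligand arrangements enter the account? One arrangement of the ligands was computed.

The shape comes next, beginning with the migrating hydrogen. Rh1-H1 passes from 1.58 Å through 1.62 Å in the transition structure to 1.85 Å. Rh1-C5 runs from 2.26 Å through 2.25 Å at the transition state to 2.33 Å. Rh1-C6 is 2.17 Å in the transition structure and 2.08 Å in the product form. At the transition state C6-C5 reads 1.42 Å; it is 1.38 Å in the reactant form and 1.50 Å in the product form. The angle Rh1-H1-C5 reads about 90° in the transition state, against 74° in the reactant form and 97° in the product form. C5-H1 is 1.19 Å in the product form. The saddle-point length of C5-H1 is left out, as the method fixes it less well. The chelate takes part as well. Rh1-P3 passes from 2.36 Å in the reactant form to 2.33 Å in the transition state and to 2.23 Å in the product form. Rh1-P2 reads 2.29 Å in the transition state, against 2.25 Å in the reactant form and 2.34 Å in the product form.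

The energies complete the picture. OrbMol v2 approximates ωB97M-V/def2-TZVPD; a small network taught at this level on like steps corrected its electronic energies. The electronic energies contain no zero-point energy, while a hydrogen moves in this step. Gas-phase electronic energy is meant, counted from the first minimum. The forward path crosses a 1.8 kcal/mol barrier. The barrier rests on a single initial conformer. The product form faces a return barrier of 6.3 kcal/mol. The step ends 4.5 kcal/mol below its start. One barrier of the step, forward or back, is near the error of the method. Just this one step of the cycle was calculated.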